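Which bonds change in the step `C[C:3]1=[C:5](C)[C@H:2](c2ccco2)[C:6]1=O>>C[C:3](/[C:5](C)=[CH:2]/c1ccco1)=[C:6]=O`, and how high is its barrier?

The step drawn here, read from left to right, is an electrocyclic ring opening of a cyclobutenone to a vinylketene.

One bond has to break, C6-C2, and no bond forms between atoms that were unconnected. The other three changes are changes of order: C6-C3 rises to a double bond, C5-C2 rises to a double bond, and C3-C5 drops to a single bond.

The reactant contains a four-membered ring of carbon atoms, C3, C5, C2 and C6 in that sequence. C6 is the carbonyl carbon of this ring, joined to its oxygen by a double bond and to C3 and C2 by single bonds. C3 and C5 are the two alkene carbons of the ring, and each bears a methyl group. C2 is the one ring atom with four single bonds: it bears a hydrogen and a furan ring, attached through the furan carbon next to the furan oxygen, and it is a stereocentre. The furan ring stands outside the four-membered ring, and none of its bonds changes in this step. Every substituent stays on the carbon that bears it in the reactant.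

In the product, the four-membered ring is open. C6 is now the central carbon of the ketene unit and bears just C3 and the oxygen. C2 is an alkene carbon bearing its hydrogen and the furan ring, and its stereocentre is gone. As drawn, C3 and the furan ring stand on opposite sides of the new double bond.

On geometries from B3LYP-D3(BJ)/def2-SVP throughout: electronic energies in the gas phase, with barriers from the minimum at the reactant end of the path.

This step's barrier is 25.0 kcal/mol at M06-2X/def2-TZVP and 26.6 kcal/mol at ωB97M-V/def2-TZVP: it moves by +1.6 kcal/mol.

That move has a median of +0.9 kcal/mol in its class (91 steps computed alike) and runs from +0.6 kcal/mol to +1.5 kcal/mol in eight of ten: this step lies over the upper end of that span.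

Add the class's median to a barrier at M06-2X/def2-TZVP: in eight of ten or more of these steps the sum lay within 0.6 kcal/mol of the barrier at ωB97M-V/def2-TZVP; on a next step of the class allow for as much.

For this step the sum did not come within the allowance: 25.9 kcal/mol, 0.7 kcal/mol from its barrier at ωB97M-V/def2-TZVP.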